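Which bonds have to be made and which broken in `[CH:1]#[N+:3][NH-:6].Fc1cc(F)cc([C:8]#[N:9])c1>>Fc1cc(F)cc(-[c:8]2[nH:6][n:3][cH:1][n:9]2)c1`, and how high is the barrier of this step?

Two bonds have to be made, C1-N9 and N6-C8, and no bond has to be broken outright. C1-N3 and N9-C8 are triple bonds as drawn, and both survive as bonds of the product ring. The step drawn here, read from left to right, is a 1,3-dipolar cycloaddition of a nitrile imine to a nitrile.

Take the nitrile imine, `[CH:1]#[N+:3][NH-:6]`, atom by atom. C1 is its carbon end and carries one hydrogen. It is joined by a triple bond to N3, which bears the formal positive charge. N3 is joined by a single bond to N6, which carries one hydrogen and the formal negative charge. The partner, `[N:9]#[C:8]c1cc(F)cc(F)c1`, is a benzene ring with a cyano group and two fluorine atoms, each fluorine meta to the cyano group. The cyano group supplies C8 and N9: C8 is the carbon attached to the benzene ring, N9 the terminal nitrogen, and neither carries a hydrogen. The two molecules meet end to end: C1 of the nitrile imine pairs with N9, and N6 with C8. N3 takes part in no new bond and stands in the middle of its three-atom chain. At the saddle point, C1, N3, N6, C8 and N9 form a ring of five atoms. The product, `Fc1cc(F)cc(-[c:8]2[n:9][cH:1][n:3][nH:6]2)c1`, is neutral and holds a new five-membered ring of three nitrogen atoms and two carbon atoms, in which N6 and C1 keep their hydrogens and C8 bears the difluorophenyl group.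

Gas phase, electronic energies, barriers from the separated molecules; the geometries come from B3LYP-D3(BJ)/def2-SVP. This step's barrier reads 5.6 kcal/mol at B3LYP-D3(BJ)/def2-SVP and 8.5 kcal/mol at ωB97M-V/def2-TZVP, a move by +2.9 kcal/mol. Over 32 steps of the class, computed alike, that change has a median of +3.8 kcal/mol; its middle eight tenths run from +2.6 kcal/mol to +4.9 kcal/mol: this step lies inside that span. What to allow for on a next step of this class computed alike: 1.2 kcal/mol around the barrier at B3LYP-D3(BJ)/def2-SVP with the class's median added, as in eight of ten or more of these steps. For this step too the sum came within the allowance: 9.4 kcal/mol, 0.9 kcal/mol from its barrier at ωB97M-V/def2-TZVP; with nothing added the two barriers lie 2.9 kcal/mol apart; this step is one of the 32 steps counted.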